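Which bonds change in `C[O:5][C@@H:1](O)[C@H:4](C)[OH:3]>>C[O:5][C@H:4](C)[CH:1](O)[OH:3]`, what does the barrier of this step come to in two kinds of calculation, and what allowance does that leave for a next step of its class? Two carbon-oxygen bonds form and two carbon-oxygen bonds break: this step and the other members of its class, steps that start from one molecule, taken from two public data sets and computed anew, share this pattern of bonds. Membership goes by the changing bonds and by which of them share an atom, not by what else the molecule bears; the largest member has 9 non-hydrogen atoms. C1-O3 and C4-O5 have to be made; C1-O5 and C4-O3 have to be broken. The reactant is an open-chain molecule without charge, in which C1 and C4 are bonded to each other. C1 bears the methoxy oxygen O5, a hydroxyl group and one hydrogen. C4 bears the hydroxyl oxygen O3, a methyl group and one hydrogen. O5 carries a methyl group of its own, and O3 carries a hydrogen. Both C1 and C4 are drawn as stereocentres. At the saddle point the reacting atoms C1, O3, C4 and O5 form a ring of four atoms. In the product the two oxygens have exchanged their carbons: the new C4-O5 bond makes C4 the carbon of the methoxy group, beside its methyl group and hydrogen, and the new C1-O3 bond gives C1 two hydroxyl groups and one hydrogen, which leaves C1 no stereocentre as drawn. Gas phase, electronic energies, barriers from the minimum at the reactant end of the path; the geometries come from B3LYP-D3(BJ)/def2-SVP. Between M06-2X/def2-TZVP and ωB97M-V/def2-TZVP this step's barrier moves by -6.0 kcal/mol: from 91.1 kcal/mol to 85.1 kcal/mol. In its class, 127 steps computed alike, the same change comes to -5.4 kcal/mol in the median and to between -6.3 kcal/mol and -3.8 kcal/mol in eight of ten: this step lies inside that span. A next step of this class computed alike: its barrier at M06-2X/def2-TZVP plus the class's median, give or take 1.6 kcal/mol, is what to expect at ωB97M-V/def2-TZVP: it held in eight of ten or more of these steps. Taken as it is, this step's barrier at M06-2X/def2-TZVP misses the one at ωB97M-V/def2-TZVP by 6.0 kcal/mol; the sum with the median, 85.7 kcal/mol, is 0.6 kcal/mol off, within the allowance. The 127 steps counted include this step.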